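Take the drawing first: `Cc1c(-c2cc[n:9]c3n([C@@H](C4CC4)C)c(nc23)CC)ccc(OC)n1.[Br:1][CH2:5]C=C>>c1(nc(ccc1-c1c2nc(n(c2[n+:9](cc1)[CH2:5]C=C)[C@@H](C1CC1)C)CC)OC)C.[Br-:1]`. N9 is a ring nitrogen with nothing on it beyond its two ring bonds. One neighbour is a ring carbon bearing a hydrogen; the other is a fusion carbon, and that carbon also bonds to the ring nitrogen carrying a chiral carbon with methyl and cyclopropyl groups. C5 is a methylene carbon with Br1 on it, and it is bonded to a vinyl group.

The change drawn is a displacement of halide from an alkyl halide by a pyridine-type ring nitrogen. N9-C5 forms and C5-Br1 breaks; in the product N9 carries a positive formal charge and Br1 is a bromide anion.

When I read a barrier, I want to know what it is a barrier of. How high is it for this step? Which kind of energy is the number in, and what is it counted from?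

In what comes, the measure is gas-phase electronic energy, from the isolated molecules, if nothing else is said. The energies and coordinates were taken from the neural network potential OrbMol v2. The step carries a barrier of 30.3 kcal/mol in electronic energy above the separated molecules. The path was traced from one initial conformer.

Next comes the kind of energy. The treatment of low modes after Grimme gives each vibration an entropy between that of a harmonic oscillator and that of a free rotor, closer to the rotor the softer the vibration, and it keeps zero-point energy and enthalpy harmonic. Free energy (low modes treated after Grimme, at 298 K and 1 atm) in place of electronic energy raises the barrier measured from the isolated molecules by 14.5 kcal/mol. The same saddle point now shows a barrier of 44.8 kcal/mol in free energy above the separate molecules.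

From where is the barrier counted? The same saddle point also stands at a barrier of 36.8 kcal/mol in electronic energy above the two partners' complex. The electronic barrier is 6.5 kcal/mol higher from the complex of the two partners than from the separate molecules. Beside it the calculation places a barrier of 38.0 kcal/mol in free energy above the two partners' complex. The potential stands in for ωB97M-V with def2-TZVPD.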